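Start with what sits on the reacting atoms in `Fc1ccccc1[C:1]#[N+:6][S-:7].CO[C:8]#[CH:9]>>CO[c:8]1[s:7][n:6][c:1](-c2ccccc2F)[cH:9]1`. On the left stand two molecules. One is a nitrile sulfide, `Fc1ccccc1[C:1]#[N+:6][S-:7]`: a chain of three atoms, with a triple bond from C1 to N6 and a single bond from N6 to S7. N6 carries a formal plus charge and S7 a formal minus charge. S7 ends the chain and bears no group at all, and N6 bears none either. C1, at the other end, bears a fluorophenyl group: a benzene ring with a fluorine on the carbon next to the one joined to C1.

The other molecule is methoxyacetylene, `[CH:9]#[C:8]OC`. Its triple bond joins C8 and C9. C8 bears the methoxy group through its oxygen, and C9 bears one hydrogen. The two alkyne ends therefore differ, and the two ends of the chain differ as well, so two pairings can be drawn. The product as drawn, `CO[c:8]1[cH:9][c:1](-c2ccccc2F)[n:6][s:7]1`, carries the pairing of C1 with C9 and of S7 with C8.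

Two bonds form, C1-C9 and S7-C8, and none breaks. Every atom of both molecules ends up in the product. That product holds a five-membered ring with one sulfur, one nitrogen and three carbons. In it, N6 stays bonded to both C1 and S7. The methoxy group stays on C8, which is now joined to S7. The hydrogen stays on C9, and the fluorophenyl group stays on C1, which is now joined to C9. Neither triple bond is left in the drawing, and neither are the formal charges.

How high is the climb to join these two molecules?

Each number in a solvent rests on single points at the gas-phase geometries, in electronic energy at B3LYP-D3(BJ)/def2-SVP, and is set against the gas phase; the barrier is counted from the complex of the two partners; up to 0.5 kcal/mol counts as about the same. For this step the calculation finds a barrier of 16.2 kcal/mol in the gas phase. For acetonitrile, the conductor-like model lowers the barrier by 0.3 kcal/mol; SMD lowers it by 0.6 kcal/mol: the first counts as about the same as in the gas phase. For toluene, the conductor-like model lowers the barrier by 0.1 kcal/mol; SMD lowers it by 0.3 kcal/mol: both count as about the same as in the gas phase. Between the two solvents in the conductor-like model the barrier differs by 0.2 kcal/mol, which counts as about the same. By charge is meant the IAO charge. The labelled atoms are the carbon C1, nitrogen N6 and sulfur S7 of the chain and the alkyne carbons C8 and C9; C1-C9 and S7-C8 form at them, and C1-N6 and C9-C8, triple as drawn, end up as bonds of the product's ring. At the transition state the labelled atoms bear about as much charge, signs aside, as at the reactant end of the path. In every 100 steps computed alike whose labelled atoms bear about as much charge, signs aside, at the transition state, acetonitrile in the conductor-like model lowers the barrier in 48, raises it in 17 and leaves it about the same in 35: this step belongs to the 35 with about the same barrier; in SMD acetonitrile lowers this step's barrier.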